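Reading this pair as a synthetic chemist, I start with the drawings. The diazo partner `CC[C:6](C)=[N+:8]=[N-:3]` carries an ethyl and a methyl group on C6, and its end nitrogen N3 carries nothing. The alkyne `FC(F)(F)OC[C:5]#[CH:1]` has a hydrogen on C1 and a methylene on C5, and that methylene bears the trifluoromethoxy group. The other alkyne, `FC(F)(F)C[C:5]#[CH:1]`, bears a trifluoromethyl group on the same methylene. The diazo partner is the same in both reactions.

The first reaction is drawn as `CC[C:6](C)=[N+:8]=[N-:3].FC(F)(F)OC[C:5]#[CH:1]>>CC[C@:6]1(C)[N:8]=[N:3][CH:1]=[C:5]1COC(F)(F)F`. Two bonds form, C6-C5 and N3-C1, and the product has a five-membered ring holding C6, N8, N3, C1 and C5. The methylene stays on C5, beside C6 in the ring. So the change touches no atom that gains a bond: C5 gains one, the methylene sits next to it, and the changed group hangs on that methylene. In the trifluoromethoxy member an oxygen stands between the methylene and the fluorinated carbon, while in the trifluoromethyl member those two carbons are bonded directly.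

The forecaster reasoned that the barrier would depend mainly on the electron demand of the alkyne. Both groups should withdraw electrons by induction, and both should lower the acceptor orbital of the alkyne by a like amount. The forecaster thought the oxygen might withdraw a little harder, and mistakenly supposed that its lone pairs would partly offset that, though the saturated methylene keeps them out of conjugation with the alkyne. The two groups should also present much the same size toward C6. The forecaster concluded that the differences would be small and partly opposed. The forecaster expected the two barriers to come out about the same, with the trifluoromethoxy member at most marginally lower.

Here the level is ωB97M-V/def2-TZVP//B3LYP-D3(BJ)/def2-SVP in the gas phase, energies are told in electronic energy and a barrier is measured from the separated molecules, save where something else is named. The blind forecast that the two barriers would come out about the same does not hold: the barrier in electronic energy above the separated molecules at ωB97M-V/def2-TZVP//B3LYP-D3(BJ)/def2-SVP in the gas phase for the trifluoromethyl member, 11.2 kcal/mol, is higher than that for the trifluoromethoxy member, 9.6 kcal/mol. As to the size of the gap, the blind forecast of 0.7 kcal/mol for the gap between the two barriers in electronic energy above the separated molecules at ωB97M-V/def2-TZVP//B3LYP-D3(BJ)/def2-SVP in the gas phase came out 0.9 kcal/mol too small. In the calculation, the barrier in electronic energy above the separated molecules at ωB97M-V/def2-TZVP//B3LYP-D3(BJ)/def2-SVP in the gas phase of the trifluoromethyl member lies 1.6 kcal/mol above that of the trifluoromethoxy member.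

What do the two transition states look like? The changed group hangs on the C5 side of the alkyne. The bond to look at next is C6-C5, the one that closes onto C5, and then N3-C1 at the other end of the alkyne. The bond orders are of Wiberg's kind, in the IAO basis, at B3LYP-D3(BJ)/def2-SVP. At the transition state of the trifluoromethoxy member, C6-C5 and N3-C1 are about equally far along. C6-C5 and N3-C1 are about equally far along at the transition state of the trifluoromethyl member. Bond by bond, the two members are about the same in the C6-C5 distance, the N3-C1 distance, the share of its change in bond order that C6-C5 has made and the share of its change in bond order that N3-C1 has made, all at the transition state. Along the path, the transition state is early in both members.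

With the ring closed, the reaction energy in electronic energy between the separate, relaxed molecules of the two sides at ωB97M-V/def2-TZVP//B3LYP-D3(BJ)/def2-SVP in the gas phase for the trifluoromethyl member, -61.2 kcal/mol, is higher than that for the trifluoromethoxy member, -62.9 kcal/mol. Another pair of barriers closes the comparison: the barrier in electronic energy above the separated molecules at B3LYP-D3(BJ)/def2-SVP in the gas phase for the trifluoromethyl member, 8.2 kcal/mol, is higher than that for the trifluoromethoxy member, 6.2 kcal/mol.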